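A: Here is the isopropyl case as drawn: `CC(C)[C:1]([CH-:2][N+:3]#[C:9]C)=[C:8](C)[CH3:4]>>CC(C)/[C:1](=[CH:2]/[N:3]=[CH:9]/C)[C:8](C)=[CH2:4]`. C1 carries the isopropyl group. C8, bonded to C1, carries two methyl groups, and C4 is the carbon of one of them. C9 stands at the other end of the chain, bonded to N3, and carries a methyl group of its own. H4 moves from C4 to C9: H4-C4 breaks and H4-C9 forms.

B: And the partner reaction?

A: Its reactant is `C[C:9]#[N+:3][CH-:2][C:1](Oc1ccccc1)=[C:8](C)[CH3:4]`, and it gives `[CH2:4]=[C:8](C)/[C:1](=[CH:2]\[N:3]=[CH:9]\C)Oc1ccccc1`. A phenoxy group stands on C1 in place of the isopropyl group, and nothing else differs.

B: The varied group then sits on neither C4 nor C9. What happens at C1 itself?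

A: C1 gains and loses no bond as drawn. C8-C1 drops to a single bond and C1-C2 rises to a double bond, while further along the chain N3-C9 drops from a triple to a double bond. C4 is two bonds away from C1, and C9 is three bonds away.

B: How high is the barrier in each member? Does the change on C1 reach H4-C4 or H4-C9 at the transition state? Where does the step end?

A: Start with the energies: here the level is ωB97M-V/def2-TZVP//B3LYP-D3(BJ)/def2-SVP in the gas phase, energies are told in electronic energy and a barrier is measured from the reactant at its lowest located minimum, save where something else is named. In the calculation, going from the phenoxy member to the isopropyl member lowers the barrier in electronic energy above the reactant at its lowest located minimum at ωB97M-V/def2-TZVP//B3LYP-D3(BJ)/def2-SVP in the gas phase by 2.2 kcal/mol, from 15.9 kcal/mol to 13.7 kcal/mol.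

B: Now the transition states. How long are H4-C4 and H4-C9 in each?

A: In the optimised structures, H4-C9 at the transition state of the phenoxy member, 1.45 Å, is longer than H4-C4, 1.29 Å, and H4-C9 at the transition state of the isopropyl member, 1.45 Å, is longer than H4-C4, 1.30 Å.

B: How far has each of these bonds come?

A: One definition comes in here: by bond order is meant the Wiberg bond order in the IAO basis, at B3LYP-D3(BJ)/def2-SVP. Set side by side, the two members are about the same in the H4-C9 distance, the H4-C4 distance, the share of its change in bond order that H4-C9 has made and the share of its change in bond order that H4-C4 has made, all at the transition state. Within the members, at the transition state of the phenoxy member, H4-C4 and H4-C9 are about equally far along, and at the transition state of the isopropyl member, H4-C4 and H4-C9 are about equally far along.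

B: Where on the path does each saddle point stand?

A: For the pair, the transition state is central in both members.

B: And the end of the step? The isopropyl product is `[CH2:4]=[C:8](C)/[C:1](=[CH:2]\[N:3]=[CH:9]\C)C(C)C`, and C4-C8 rises to a double bond in both products.

A: Comparing the two ends of the path, the calculation finds that the reaction energy in electronic energy between the reactant and the product, each at its lowest located minimum at ωB97M-V/def2-TZVP//B3LYP-D3(BJ)/def2-SVP in the gas phase for the phenoxy member, -25.8 kcal/mol, is higher than that for the isopropyl member, -28.9 kcal/mol.

B: What do the barriers look like with the method that made the geometries?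

A: There, the barrier in electronic energy above the reactant at its lowest located minimum at B3LYP-D3(BJ)/def2-SVP in the gas phase for the phenoxy member, 13.4 kcal/mol, is higher than that for the isopropyl member, 10.2 kcal/mol.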